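Look at what sits on the reacting atoms in this drawing: `C[C:3](F)=[CH2:10].Clc1ccc([C:2](=[O:9])[O:8][OH:4])cc1>>C[C@:3]1(F)[CH2:10][O:4]1.Clc1ccc([C:2]([OH:9])=[O:8])cc1`. In the alkene, C3 carries a fluorine and a methyl group, and the double bond joins it to C10, a bare methylene end that carries only hydrogens. In the peracid, O4 carries H4 and is bonded to O8. O8 in turn sits on the carbonyl carbon C2, which holds the doubly bonded O9 and a benzene ring with a chlorine on it.

As drawn, from left to right, this step is an epoxidation of an alkene by a peracid (the Prilezhaev reaction).

Now you count what has to change. Three bonds form and two break. C10-O4 and C3-O4 form, and both of these new bonds reach the same atom. H4-O9 forms as well, while O4-H4 and O4-O8 break. Take O4 as your centre: it gains two carbon partners and gives up its two old ones. The product `C[C@:3]1(F)[CH2:10][O:4]1` holds a three-membered ring, and C10-C3 drops to a single bond. On the way to the acid `[O:8]=[C:2]([OH:9])c1ccc(Cl)cc1`, H4 moves from O4 to O9, C2-O9 drops to a single bond and O8-C2 rises to a double bond.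

The drawing stays silent on where the energy peaks and in what sequence these bonds change, and for that you need the calculation. From here on, energies are given in electronic energy at B3LYP-D3(BJ)/def2-SVP in the gas phase and a barrier is counted from the complex of the two partners, unless something else is named. Also, bond orders are Wiberg bond orders in the IAO basis and charges are IAO charges.

Now walk along the path from the reactant end, and keep your eye on O4 and on the bonds it makes to C10, C3, O8 and H4. 27% of the way along the stretch of the path in which the bonds change, the electronic energy at B3LYP-D3(BJ)/def2-SVP in the gas phase lies 17.8 kcal/mol above the complex of the two partners; C10-O4 measures 2.13 Å (bond order 0.24), C3-O4 measures 2.23 Å (0.16), H4-O9 measures 1.63 Å (0.14), O4-H4 measures 1.01 Å (0.72), O4-O8 measures 1.74 Å (0.64).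

Where does the transition state lie? The transition state lies at 38% of the stretch of the path in which the bonds change. The step has a barrier that comes to 19.0 kcal/mol above the complex of the two partners, in electronic energy at B3LYP-D3(BJ)/def2-SVP in the gas phase. Beside it stands a barrier that comes to 27.6 kcal/mol above the complex of the two partners, in electronic energy at ωB97M-V/def2-TZVP//B3LYP-D3(BJ)/def2-SVP in the gas phase.

Take O4-O8 and O4-H4 at that same saddle point: which has moved further? At the transition state, O4-H4 is less advanced than O4-O8. And how far have the bonds come as a whole? At the transition state the several forming and breaking bonds stand, on average, at 28% of their change in bond order; under 40% counts as early and over 60% as late, so it is early; the per cent of the stretch measures something else, the place on the way.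

Do the bonds change all at once, or one after the other? Along the path O4-O8 changes before O4-H4, and along the path C10-O4 changes before H4-O9. Along the path H4-O9 and O4-H4 change together. Along the path the bonds change in one stage.

Next turn to H4 with its two oxygens, O4 and O9, and to O4-O8. 98% of the way along the stretch of the path in which the bonds change, the electronic energy at B3LYP-D3(BJ)/def2-SVP in the gas phase lies 32.8 kcal/mol below the complex of the two partners; C10-O4 measures 1.47 Å (bond order 0.92), C3-O4 measures 1.63 Å (0.79), H4-O9 measures 1.00 Å (0.71), O4-H4 measures 1.64 Å (0.14), O4-O8 measures 2.34 Å (0.02).

The path goes on beyond the point at 98% of that stretch: the energy there is still 24.8 kcal/mol above the minimum at the product end of the path. The calculation gives a reaction energy that comes to -57.6 kcal/mol between the minima at the two ends of the path, in electronic energy at B3LYP-D3(BJ)/def2-SVP in the gas phase.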